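Take the triene `C[Si](C)(C)/[CH:4]=[C:10](Cl)/[CH:1]=[CH:8]\[CH:9]=[CH:3]/[CH3:11]`. At one end of the chain sits a plain methyl group, C11, and one of its hydrogens, H11, is the atom that moves. C11 is attached to C3, which is double-bonded to C9. At the other end, C4 carries the trimethylsilyl group and is double-bonded to C10, which carries the chlorine. C10 is joined to C1, and C1 is double-bonded to C8, which is joined to C9. C1 itself bears a hydrogen and no other group, but it stands right beside the chlorine-bearing carbon.

Two landing sites for H11 are compared here, C1 and C4. On the one-five path H11 goes to C1: `C[Si](C)(C)/C=C(Cl)/[CH:1]=[CH:8]\[CH:9]=[CH:3]/[CH3:11]>>C[Si](C)(C)/C=C(\Cl)[CH2:1]/[CH:8]=[CH:9]\[CH:3]=[CH2:11]`. H11-C11 breaks and H11-C1 forms. C11-C3 and C9-C8 each rise to a double bond, while C3-C9 and C8-C1 each drop to a single bond. The double bond carrying chlorine and silicon stays as drawn.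

On the one-seven path H11 goes to C4, the carbon bearing the silyl group: `C[Si](C)(C)/[CH:4]=[C:10](Cl)/[CH:1]=[CH:8]\[CH:9]=[CH:3]/[CH3:11]>>C[Si](C)(C)[CH2:4]/[C:10](Cl)=[CH:1]\[CH:8]=[CH:9]/[CH:3]=[CH2:11]`. Here H11-C11 breaks and H11-C4 forms. C11-C3, C9-C8 and C1-C10 each rise to a double bond, while C3-C9, C8-C1 and C10-C4 each drop to a single bond.

The forecaster pictured the one-five shift as a roughly flat passage of the hydrogen. The forecaster pictured a shallow helix for the one-seven shift. It reasoned that the cis inner double bonds would let the two ends of the chain reach each other. The helix should also give better overlap across the moving hydrogen. The forecaster thought that silicon on C4 would help that carbon carry partial negative charge. Chlorine on C10 might stabilize some charge at C1, but it would also stand in the way of the hydrogen. The forecaster expected that the one-seven shift would have the lower barrier and guessed a figure for the gap.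

What follows is electronic energy at ωB97M-V/def2-TZVP on geometries from B3LYP-D3(BJ)/def2-SVP in the gas phase wherever nothing else is named, with each barrier counted from the reactant at its lowest located minimum. As to the ordering of the two barriers, the blind forecast that the one-seven hydrogen shift to EZ-triene path would have the lower barrier holds: the barrier in electronic energy above the reactant at its lowest located minimum at ωB97M-V/def2-TZVP//B3LYP-D3(BJ)/def2-SVP in the gas phase on the one-five hydrogen shift to ZZ-triene path, 39.1 kcal/mol, is higher than that on the one-seven hydrogen shift to EZ-triene path, 25.5 kcal/mol. The blind forecast of 9.0 kcal/mol for the gap by which the one-seven hydrogen shift to EZ-triene path would lie below the other, both barriers taken in electronic energy above the reactant at its lowest located minimum at ωB97M-V/def2-TZVP//B3LYP-D3(BJ)/def2-SVP in the gas phase, came out 4.6 kcal/mol too small.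

Next come the two transition states, where H11 sits between its old carbon and its new one. Bond orders are Wiberg bond orders in the IAO basis, at B3LYP-D3(BJ)/def2-SVP. On the one-five path the saddle point shows lengths of 1.46 Å for H11-C1 and 1.43 Å for H11-C11 at the transition state of the one-five hydrogen shift to ZZ-triene path. H11-C11 and H11-C1 are about equally far along at the transition state of the one-five hydrogen shift to ZZ-triene path. On the one-seven path the migrating hydrogen shows lengths of 1.35 Å for H11-C4 and 1.39 Å for H11-C11 at the transition state of the one-seven hydrogen shift to EZ-triene path. H11-C11 and H11-C4 are about equally far along at the transition state of the one-seven hydrogen shift to EZ-triene path. Side by side, H11-C11 at the transition state of the one-seven hydrogen shift to EZ-triene path, 1.39 Å, is shorter than that bond at the transition state of the one-five hydrogen shift to ZZ-triene path, 1.43 Å. The transition state is central in both paths, and the two paths are about the same in the mean share of their change in bond order that the two forming and breaking bonds have made and the synchronicity, all at the transition state.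

Setting the two barriers against each other, the barrier in electronic energy above the reactant at its lowest located minimum at ωB97M-V/def2-TZVP//B3LYP-D3(BJ)/def2-SVP in the gas phase of the one-seven hydrogen shift to EZ-triene path lies 13.6 kcal/mol below that of the one-five hydrogen shift to ZZ-triene path. The one-seven hydrogen shift to EZ-triene path is favoured over the one-five hydrogen shift to ZZ-triene path, of the paths computed. Turning to the products, the reaction energy in electronic energy between the separate, relaxed molecules of the two sides at ωB97M-V/def2-TZVP//B3LYP-D3(BJ)/def2-SVP in the gas phase on the one-seven hydrogen shift to EZ-triene path, -2.5 kcal/mol, is lower than that on the one-five hydrogen shift to ZZ-triene path, 2.0 kcal/mol. As a last look at the two paths, the barrier in electronic energy above the reactant at its lowest located minimum at B3LYP-D3(BJ)/def2-SVP in the gas phase on the one-seven hydrogen shift to EZ-triene path, 18.8 kcal/mol, is lower than that on the one-five hydrogen shift to ZZ-triene path, 36.7 kcal/mol.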